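`O=[S:4]1(=O)[CH2:7][C:5](F)=[CH:9][C@@H:6]1c1ccccc1>>O=[S:4]=O.F[C:5](=[CH2:7])/[CH:9]=[CH:6]/c1ccccc1`

`O=[S:4]1(=O)[CH2:7][C:5](c2ccco2)=[CH:9][C@H:6]1c1ccccc1>>O=[S:4]=O.c1ccc(/[CH:6]=[CH:9]/[C:5](c2ccco2)=[CH2:7])cc1`

Each of the two reactions drawn here, read from left to right, is a cheletropic loss of sulfur dioxide from a 3-sulfolene to a diene.

The fluoro member and the 2-furyl member share one framework. Each reactant is a five-membered cyclic sulfone, a ring of four carbon atoms and one sulfur atom, and the sulfur carries two oxygen atoms. Read around the ring, the atoms run S4, C7, C5, C9, C6 and back to S4. C7 is a methylene carbon, C9 carries one hydrogen, and C6 carries one hydrogen and a phenyl group. C5 and C9 share the ring's double bond. In both members two bonds break, C7-S4 and C6-S4, and these are the two bonds that hold the sulfur in the ring. No new bond forms between atoms that are apart in the reactant. Along the carbon chain, C7-C5 rises to a double bond, C9-C6 rises to a double bond, and C5-C9 drops to a single bond. The one group that is changed sits on C5: a fluorine atom in the fluoro member, and in the 2-furyl member a furan ring joined through the carbon beside its ring oxygen. C5 holds no bond to sulfur; it is the direct neighbour of C7, one end of the breaking bond C7-S4. The products are sulfur dioxide, made up of S4 and its two oxygen atoms, and an open-chain diene whose four carbons run C7, C5, C9, C6, with a methylene end at C7, the phenyl group on C6 and the varied group still on C5.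

All barriers here are electronic energies in the gas phase; gaps of 1.0 kcal/mol or less are left uncalled; a barrier means, for both members, the height above the reactant at its lowest located minimum; the energies at both levels rest on the geometries optimised at B3LYP-D3(BJ)/def2-SVP.

For the fluoro member the barrier at B3LYP-D3(BJ)/def2-SVP is 14.6 kcal/mol, for the 2-furyl member it is 15.9 kcal/mol; between the two lies a gap of 1.3 kcal/mol, the fluoro member being the lower.

The fluoro member comes to a barrier of 18.3 kcal/mol at B3LYP-D3(BJ)/def2-TZVP, the 2-furyl member to one of 19.2 kcal/mol, a gap of 0.9 kcal/mol: too close to call.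

From B3LYP-D3(BJ)/def2-SVP to B3LYP-D3(BJ)/def2-TZVP the fluoro member's barrier moves by +3.7 kcal/mol and the 2-furyl member's by +3.3 kcal/mol; with its sign, as the 2-furyl member's barrier less the fluoro member's, the gap reads +1.3 kcal/mol and then +0.9 kcal/mol: a move of 0.4 kcal/mol.

Among 438 counted pairs that 294 reactions of the class form, a single barrier moves by a median of 4.9 kcal/mol, the gap of a pair by a median of 0.5 kcal/mol, signs left aside; eight of ten gaps stay within 1.2 kcal/mol; the order that is called at B3LYP-D3(BJ)/def2-SVP, in 266 pairs, stands at B3LYP-D3(BJ)/def2-TZVP in 223, is turned round in none and is too close to call in 43; this pair is one of those counted.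

With a further pair of the class in view, what the gap is at B3LYP-D3(BJ)/def2-SVP serves as the estimate at B3LYP-D3(BJ)/def2-TZVP, and eight of ten stay within 1.2 kcal/mol of that; a barrier by itself moves by 4.9 kcal/mol in the median, at least twice as far as a gap (0.5 kcal/mol); these numbers leave aside how near either level comes to the truth.

Here the gap moves by 0.4 kcal/mol, which is within the allowance of 1.2 kcal/mol; the order of the two is called at B3LYP-D3(BJ)/def2-SVP and too close to call at B3LYP-D3(BJ)/def2-TZVP.

How often such an estimate holds was counted on some computed cases of the class; for further cases it may hold less often.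

B3LYP-D3(BJ)/def2-TZVP puts the barriers too low: on the same geometries ωB97M-V/def2-TZVP gives 28.0 kcal/mol for the fluoro member and 30.0 kcal/mol for the 2-furyl member. By those values the fluoro member has the lower barrier.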